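On seeing `C[CH:7](C)[N@H+:4](N)/C=[C-:3]/N` and `C[CH:7](C)/[C:3](N)=C\[NH:4]N`, the forecaster thought of an alkyl shift that should quench two opposite formal charges. The forecaster reasoned that the negative charge on the carbon would find few places to spread. It reasoned that the product, drawn without formal charges, should therefore be much the more stable side. The forecaster pictured a single transition state in which the migrating carbon would bridge both of its partners at once. It thought that a saturated alkyl carbon should be a poor migrating group, and that a bridged arrangement would be costly for it. The forecaster argued that the secondary carbon might ease matters by taking on some positive character, and that the two amino groups would help by giving electron density. To the forecaster, the energy released would pull the transition state toward the reactant side, while the bridging would force both partial bonds to be stretched. The forecaster concluded that the transition state would be central, with the forming bond expected to be somewhat the longer of the two. It judged that the barrier should be that of an alkyl shift in a charged species lacking a conjugated migrating group.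

The drawn structures fix the bookkeeping. In the reactant the isopropyl carbon C7 is bonded to N4, which bears the formal positive charge, a hydrogen and an amino group. The formal negative charge is on C3, which carries the other amino group. One carbon stands between N4 and C3, so the reacting atoms make a ring of four. C7-C3 forms and C7-N4 breaks.

For the geometry of that ring the calculation gives 2.49 Å for C7-C3 and 2.15 Å for C7-N4 at the transition state. On the terms used next: by bond order is meant the Wiberg bond order in the IAO basis, by charge the IAO charge, at B3LYP-D3(BJ)/def2-SVP on the data set's geometries. The calculation gives a bond order of 0.34 for C7-C3 at the transition state and a bond order of 0.38 for C7-N4. On how far each has come: C7-C3 stands at 33% of its change in bond order, and C7-N4 stands at 59% of its change in bond order. Over both bonds, the two forming and breaking bonds have made 46% of their change in bond order on average. The charges at the three labelled atoms come out as C3 with a charge of -0.16 e, C7 with a charge of 0.02 e and N4 with a charge of -0.13 e.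

The question of height comes next, and for it a convention is needed: what follows is electronic energy at B3LYP-D3/TZVP in the gas phase wherever nothing else is named, with each barrier counted from the reactant as the data set optimised it on its own. The RGD1 data set gives the energies, at B3LYP-D3/TZVP; ours, on the set's geometries, are the bond orders and charges, at B3LYP-D3(BJ)/def2-SVP; the set assigned the saddle point to this reaction with a trained classifier, and it reports no path followed from it at a DFT level. For the forward step the calculation gives a 38.7 kcal/mol barrier in electronic energy at B3LYP-D3/TZVP in the gas phase (above the reactant as the data set optimised it on its own). Between the two sides it gives a -52.5 kcal/mol reaction energy in electronic energy at B3LYP-D3/TZVP in the gas phase (between the molecules of the two sides, each as the data set optimised it on its own). For the back reaction the calculation gives a reverse barrier in electronic energy at B3LYP-D3/TZVP in the gas phase (above the product as the data set optimised it on its own) that comes to 91.2 kcal/mol.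

The verdicts can now be taken item by item. On the position of the saddle point: the blind forecast that the transition state would be central holds: the saddle point is central. On the forming bond: the blind forecast of 2.25 Å for C7-C3 at the transition state came out 0.24 Å too short. On the breaking bond: the forecast of 1.95 Å for C7-N4 came out 0.20 Å too short. On the height: the blind forecast of 30.0 kcal/mol for the barrier in electronic energy at B3LYP-D3/TZVP in the gas phase (above the reactant as the data set optimised it on its own) came out 8.7 kcal/mol too low.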